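Start with the drawn ylide, `C/[N+:6]([CH2-:9])=[CH:7]/C`. N6 carries a methyl group and stands between two carbons: C9 is a bare methylene end with the formal negative charge, and C7 bears one methyl group and one hydrogen and is double-bonded to the positive N6. The alkyne is `CO[C:4]#[C:2]C`. A triple bond joins C2 and C4, where C4 carries the methoxy group and C2 a methyl group.

Each end of the ylide has to meet one end of the triple bond, and there are two ways to pair them. One is drawn as `C/[N+:6]([CH2-:9])=[CH:7]/C.CO[C:4]#[C:2]C>>CO[C:4]1=[C:2](C)[C@@H:7](C)[N:6](C)[CH2:9]1`: C7-C2 forms and C9-C4 forms. This path goes by the name methoxy-bearing carbon at unsubstituted carbon. The other is drawn as `C/[N+:6]([CH2-:9])=[CH:7]/C.CO[C:4]#[C:2]C>>CO[C:4]1=[C:2](C)[CH2:9][N:6](C)[C@H:7]1C`: C7-C4 forms and C9-C2 forms. Its name is methoxy-bearing carbon at substituted carbon. On both paths C7-N6 drops to a single bond, and the triple bond between C2 and C4 becomes a double bond. Both products hold a five-membered ring with N6 in it. C4 ends up bonded to C9 in one ring and to C7 in the other.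

The forecaster reasoned that C9 would hold most of the negative charge of the ylide and the largest coefficient of its filled orbital. The forecaster expected the methoxy group to push electron density into the triple bond, and it thought that C2 would become the nucleophilic end while C4 would take on partial positive character. The natural pairing should then be C9 with C4 and C7 with C2. The forecaster argued that the other pairing would force the electron-rich ends of the two partners together and raise the barrier. The forecaster expected that the methoxy-bearing carbon at unsubstituted carbon path would have the lower barrier.

The level is ωB97M-V/def2-TZVP//B3LYP-D3(BJ)/def2-SVP in the gas phase, the energies are given in electronic energy and a barrier is counted from the separated molecules, unless something else is named. On the two barriers: the blind forecast that the methoxy-bearing carbon at unsubstituted carbon path would have the lower barrier does not hold: the barrier in electronic energy above the separated molecules at ωB97M-V/def2-TZVP//B3LYP-D3(BJ)/def2-SVP in the gas phase on the methoxy-bearing carbon at unsubstituted carbon path, 2.6 kcal/mol, and that on the methoxy-bearing carbon at substituted carbon path, 3.1 kcal/mol, are about the same. Put as a single gap, the barrier in electronic energy above the separated molecules at ωB97M-V/def2-TZVP//B3LYP-D3(BJ)/def2-SVP in the gas phase of the methoxy-bearing carbon at substituted carbon path and that of the methoxy-bearing carbon at unsubstituted carbon path lie 0.5 kcal/mol apart, which counts as about the same. The methoxy-bearing carbon at unsubstituted carbon path and the methoxy-bearing carbon at substituted carbon path lie too close to name a winner.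

Next, the geometry at each saddle point. The reacting atoms form a ring of five atoms on each path. The things to look at are the two forming contacts and the charges on the alkyne carbons. By bond order is meant the Wiberg bond order in the IAO basis, by charge the IAO charge, at B3LYP-D3(BJ)/def2-SVP. How far along are the two saddle points? The transition state is early in both paths.

Take the first path and its two new contacts. C9-C4 at the transition state of the methoxy-bearing carbon at unsubstituted carbon path, 2.38 Å, is shorter than C7-C2, 2.70 Å. Its alkyne carbons carry charges as well: the calculation has C2 with a charge of -0.19 e at the transition state of the methoxy-bearing carbon at unsubstituted carbon path and C4 with a charge of 0.08 e.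

Now the other pairing, with the same two questions. C9-C2 at the transition state of the methoxy-bearing carbon at substituted carbon path, 2.71 Å, is longer than C7-C4, 2.37 Å. The optimised structure there has C2 with a charge of -0.18 e at the transition state of the methoxy-bearing carbon at substituted carbon path and C4 with a charge of 0.07 e. For the ylide carbons, the two paths are about the same in the charge on C7 and the charge on C9, all at the transition state.

Then the two product sides, drawn as `COC1=C(C)[C@@H](C)N(C)C1` and `COC1=C(C)CN(C)[C@H]1C`. The reaction energy in electronic energy between the separate, relaxed molecules of the two sides at ωB97M-V/def2-TZVP//B3LYP-D3(BJ)/def2-SVP in the gas phase on the methoxy-bearing carbon at unsubstituted carbon path, -92.4 kcal/mol, and that on the methoxy-bearing carbon at substituted carbon path, -92.0 kcal/mol, are about the same.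

Last entry for these notes: the barriers from the method behind the geometries. The barrier in electronic energy above the separated molecules at B3LYP-D3(BJ)/def2-SVP in the gas phase on the methoxy-bearing carbon at unsubstituted carbon path, 0.3 kcal/mol, and that on the methoxy-bearing carbon at substituted carbon path, 0.7 kcal/mol, are about the same.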